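These notes open on the groups at the reacting atoms in `N=[C:8](N)[NH2:3].C[C:5](C)=[NH:7]>>[H]/N=[C:8](/N)[NH:7][C:5](C)(C)[NH2:3]`. A class here gathers steps in which the same bonds change; in this step two carbon-nitrogen bonds form, a carbon-nitrogen bond breaks and a carbon-nitrogen double bond becomes a single bond; its fellow members are steps that start from two molecules, from a public data set, recomputed here. The sorting looks at the changing bonds and at which of them share an atom, at nothing beyond in the molecules; the members hold up to 10 non-hydrogen atoms. The left-hand molecule is guanidine: its central carbon, C8, bears three nitrogens, namely N3 with two hydrogens, another amino group and a doubly bonded imino group. The right-hand molecule is the imine of acetone: C5 bears two methyl groups and a double bond to N7, which carries one hydrogen. Each partner brings one carbon-nitrogen pair to the exchange: C8 with N3, joined by a single bond as drawn, and C5 with N7, joined by the double bond. C5-N3 forms, with the amino nitrogen of guanidine bonding to the imine carbon. N7-C8 forms, with the imine nitrogen bonding to the central carbon of guanidine. C8-N3 breaks, and C5-N7 drops to a single bond. At the saddle point the reacting atoms C5, N3, C8 and N7 make a ring of four atoms. In the product `[H]/N=[C:8](/N)[NH:7][C:5](C)(C)[NH2:3]`, N7 links C5 and C8: C5 now bears two methyl groups, N3 and N7, and C8 bears N7 in the place of N3. One level throughout, B3LYP-D3(BJ)/def2-SVP, gas phase, geometries and harmonic frequencies included; in this class two molecules meet at the saddle point; each barrier is taken from the separated molecules. A barrier with zero-point energy is the electronic barrier plus the change in the energy that vibrations retain at absolute zero. With zero-point energy the barrier of this step reads 50.8 kcal/mol, in electronic energy 49.6 kcal/mol: they differ by the correction, +1.2 kcal/mol. In the 102 steps counted for this class the median correction is +1.2 kcal/mol, four in five from +0.1 kcal/mol to +1.9 kcal/mol; this step's correction lies inside that range. A margin of 1.1 kcal/mol around the electronic barrier plus 1.2 kcal/mol took in at least four in five of these steps: keep it for a further step. On this step the rule predicts 50.8 kcal/mol, the calculation finds 50.8 kcal/mol, 0.0 kcal/mol away, inside the margin.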